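`c1ccc([N+:7](=[CH2:1])[O-:5])cc1.CCOC[C:9]#[CH:2]`

I start with the ring of five reacting atoms: C1, N7, O5, C9 and C2. I write the ethoxy reaction down as drawn: `c1ccc([N+:7](=[CH2:1])[O-:5])cc1.CCOC[C:9]#[CH:2]>>CCOC[C:9]1=[CH:2][CH2:1][N:7](c2ccccc2)[O:5]1`. I read the labels with care. One molecule is `[CH2:1]=[N+:7]([O-:5])c1ccccc1`. Its N7 holds a phenyl ring, a double bond to C1, and O5 with a negative charge. The other molecule is `[CH:2]#[C:9]COCC`, with a triple bond between C9 and C2. C1 bonds to C2, and O5 bonds to C9. Two bonds form, C1-C2 and O5-C9, and the ring closes. C1-N7 drops to a single bond. C2-C9 ends as a double bond in the ring.

Now the change. The ethoxy member has one methylene between C9 and the ether oxygen, with an ethyl group beyond that oxygen. The methoxymethyl member starts from `[CH:2]#[C:9]CCOC`. It has two methylenes between C9 and the oxygen, with a methyl group beyond it. The chain stands on C9, an atom that gains a bond. The swap itself lies further off, along that chain. What does moving the oxygen do to the barrier? Which new bond responds at the transition state? Where does each reaction end?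

I need energies now. The setting, unless another is named: electronic energy, ωB97M-V/def2-TZVP//B3LYP-D3(BJ)/def2-SVP, the gas phase, with a barrier measured from the separated molecules. For this pair, going from the methoxymethyl member to the ethoxy member lowers the barrier in electronic energy above the separated molecules at ωB97M-V/def2-TZVP//B3LYP-D3(BJ)/def2-SVP in the gas phase by 2.5 kcal/mol, from 10.5 kcal/mol to 8.0 kcal/mol.

I take the two transition states bond by bond. By bond order is meant the Wiberg bond order in the IAO basis, at B3LYP-D3(BJ)/def2-SVP. The chain stands on C9. The bond to ask about next is O5-C9. I check its length in both members. O5-C9 at the transition state of the methoxymethyl member, 2.27 Å, is longer than that bond at the transition state of the ethoxy member, 2.23 Å.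

C2 is the neighbour of C9, and C1-C2 is the other new bond. What about its length, and the progress of both new bonds? The two members are about the same in the C1-C2 distance, the share of its change in bond order that C1-C2 has made and the share of its change in bond order that O5-C9 has made, all at the transition state.

Where on the path do the two saddle points stand? The transition state is early in both members.

Now the other end of the path, the closed ring. The reaction energy in electronic energy between the separate, relaxed molecules of the two sides at ωB97M-V/def2-TZVP//B3LYP-D3(BJ)/def2-SVP in the gas phase for the ethoxy member, -55.1 kcal/mol, is lower than that for the methoxymethyl member, -53.6 kcal/mol.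

I return to the barrier once again. The barrier in electronic energy above the separated molecules at B3LYP-D3(BJ)/def2-SVP in the gas phase for the ethoxy member, 2.9 kcal/mol, is lower than that for the methoxymethyl member, 4.9 kcal/mol.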